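`C[Si](C)(C)C[C:1]1=[C:3](C(F)(F)F)[CH2:4][C:9](=[O:5])[CH2:8]1`

The bonds to break are C4-C9 and C8-C9, and the drawing asks for no new partners between atoms: `C[Si](C)(C)C[C:1]1=[C:3](C(F)(F)F)[CH2:4][C:9](=[O:5])[CH2:8]1>>C[Si](C)(C)C[C:1]([C:3](C(F)(F)F)=[CH2:4])=[CH2:8].[C-:9]#[O+:5]`. As drawn, from left to right, this step is a cheletropic loss of carbon monoxide from a cyclic ketone to a diene.

On the left stands one molecule, `C[Si](C)(C)C[C:1]1=[C:3](C(F)(F)F)[CH2:4][C:9](=[O:5])[CH2:8]1`, a cyclic ketone with a five-membered ring that holds one carbon-carbon double bond. Its carbonyl carbon is C9, double-bonded to O5 and flanked by the methylene carbons C4 and C8. C4 is attached to C3, C8 to C1, and C1 and C3 are the two ends of the ring double bond. C3 carries the trifluoromethyl group; C1 carries a trimethylsilylmethyl group, a methylene with silicon and its three methyl groups on it. On the right stand two molecules. One is the open-chain diene `[CH2:8]=[C:1](C[Si](C)(C)C)[C:3](=[CH2:4])C(F)(F)F`, with C4 and C8 as its two methylene ends and C3 and C1 as its two inner carbons. The other is carbon monoxide, `[C-:9]#[O+:5]`, made of C9 and O5 alone. On the product side C4-C3 rises to a double bond and C1-C8 rises to a double bond. C3-C1 drops to a single bond, the link between the two double bonds of the diene. C9-O5, double in the ketone, is drawn triple in carbon monoxide, with a formal negative charge on C9 and a formal positive charge on O5.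

The energies are electronic, in the gas phase; by reaction energy is meant the difference between the separate, relaxed molecules of the two sides; both levels are run on one set of geometries, from B3LYP-D3(BJ)/def2-SVP. At M06-2X/def2-TZVP this step's reaction energy is 27.8 kcal/mol; at ωB97M-V/def2-TZVP it is 29.5 kcal/mol; the shift is +1.7 kcal/mol. For this class (454 counted steps), the same change of level shifts the reaction energy by +1.8 kcal/mol in the median, by +1.0 kcal/mol to +2.6 kcal/mol in eight of ten; this step, one of those counted, lies inside that span. For a further step of this class, the reaction energy at ωB97M-V/def2-TZVP is estimated as the one at M06-2X/def2-TZVP plus 1.8 kcal/mol, allowing 0.8 kcal/mol (how far the span above reaches from its median); it is the shift's spread that the margin measures: how near either level comes to the true value is another matter. Applied to this step, the rule turns 27.8 kcal/mol into 29.6 kcal/mol (plus 1.8 kcal/mol); the value computed at ωB97M-V/def2-TZVP is 29.5 kcal/mol; 0.1 kcal/mol apart, inside the margin.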